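Both paths start from the same kind of ring and throw out the same small molecule. The starting material is a five-membered ring of four carbons and one sulfur, and the sulfur carries two oxygens. A phenyl group sits on a ring carbon next to sulfur. A methoxymethyl group sits on the neighbouring ring carbon, which is also one end of the ring's only double bond. With labels on the reacting atoms, the E-alkene path starts from `COC[C:7]1=[CH:3][CH2:9][S:4](=O)(=O)[C@H:2]1c1ccccc1` and the Z-alkene path from `COC[C:7]1=[CH:3][CH2:9][S:4](=O)(=O)[C@@H:2]1c1ccccc1`. The two drawings are mirror images, differing only in the handedness at C2, and either enantiomer can take either path.

Now the bookkeeping, which is the same on each side. C9-S4 breaks and C2-S4 breaks, and the sulfur leaves with its two oxygens as sulfur dioxide, `O=S=O`. The carbon skeleton stays in one piece and reshuffles its bonding. C9-C3 rises to a double bond, C7-C2 rises to a double bond, and C3-C7 drops to a single bond. The phenyl group stays on C2 and the methoxymethyl group stays on C7. The ring has opened into a diene, and anyone planning to make this diene wants to know which geometry its new alkene takes.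

The fork therefore lies in the name of the product and in no bond of the list. The E-alkene path ends at `[CH2:9]=[CH:3]/[C:7](=[CH:2]\c1ccccc1)COC`, and the Z-alkene path ends at `[CH2:9]=[CH:3]/[C:7](=[CH:2]/c1ccccc1)COC`. The two bonds to sulfur have different carbon ends: C9 carries two hydrogens, and C2 carries one hydrogen and the phenyl group.

That leaves some plain questions for the calculation. How far has each bond to sulfur come at the transition state, and do the two paths differ there? How high is each barrier? Which alkene comes with the lower one? Do the finished products differ in energy?

Take the transition states to begin with, and fix the terms for reading them: the charges are IAO charges and the bond orders are of Wiberg's kind, in the IAO basis, at B3LYP-D3(BJ)/def2-SVP. Where does each saddle point stand between the ring and the products? In the calculation, the transition state is central in both paths.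

Next comes the height of those saddle points, and the yardstick needs stating: unless something else is named, an energy here is an electronic energy at ωB97M-V/def2-TZVP on geometries from B3LYP-D3(BJ)/def2-SVP in the gas phase, and a barrier is counted from the reactant at its lowest located minimum. Measured that way, from the E-alkene path to the Z-alkene path the barrier in electronic energy above the reactant at its lowest located minimum at ωB97M-V/def2-TZVP//B3LYP-D3(BJ)/def2-SVP in the gas phase goes down by 2.7 kcal/mol, from 34.9 kcal/mol to 32.2 kcal/mol. Setting the two paths side by side, the Z-alkene path is favoured over the E-alkene path, of the paths computed.

What separates the two saddle points? The natural places to look are the two breaking bonds and the three atoms at their ends, C9, C2 and S4. The two paths are about the same in the share of its change in bond order that C9-S4 has made, the share of its change in bond order that C2-S4 has made, the charge on C9, the charge on C2 and the charge on S4, all at the transition state.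

Now the finished products, the diene and sulfur dioxide as separate molecules. The reaction energy in electronic energy between the separate, relaxed molecules of the two sides at ωB97M-V/def2-TZVP//B3LYP-D3(BJ)/def2-SVP in the gas phase on the E-alkene path, 18.3 kcal/mol, and that on the Z-alkene path, 19.0 kcal/mol, are about the same.

A second pair of barriers remains, taken on the same structures with the method that optimised them. The barrier in electronic energy above the reactant at its lowest located minimum at B3LYP-D3(BJ)/def2-SVP in the gas phase on the E-alkene path, 19.2 kcal/mol, and that on the Z-alkene path, 18.4 kcal/mol, are about the same.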